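The reactant `C=[C:9]=[CH:3]/[C:6](C)=[N:7]/C` is a chain of four reacting atoms, N7, C6, C3 and C9. N7 carries a methyl group and is drawn with a double bond to C6, which carries a methyl group of its own. C3 bears one hydrogen and links C6 to C9. C9 is the middle carbon of an allene, drawn with double bonds both to C3 and to a terminal methylene group. In the product `C=[C:9]1[CH:3]=[C:6](C)[N:7]1C` these four atoms make up a ring of four, and the methylene group stays on C9 as a double bond outside the ring. One new bond is needed: N7-C9 forms. Within the chain, C6-N7 drops to a single bond, C3-C9 drops to a single bond, and C6-C3 rises to a double bond. The reacting atoms at the transition state form a ring of four atoms.

From the structures alone, the forecaster reasoned that this is a ring closure of a four-electron chain by a twist of its ends. It reasoned that turning the end atoms out of conjugation should be costly. The forecaster thought that an allene carbon as terminus would ease this cost, and that the remaining double bond on C9 would help as well. The forecaster judged that the closed ring should lie above the open chain in energy, so that the transition state should look like the product. The forecaster argued that the path should have no intermediate, since it pictured a single reorganisation of electrons around a single new bond.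

Two conventions come next. For the energies, what follows is electronic energy at B3LYP-D3(BJ)/def2-SVP in the gas phase wherever nothing else is named, with each barrier counted from the minimum at the reactant end of the path. For the bonding, charges are IAO charges and bond orders are Wiberg bond orders in the IAO basis.

What does the new bond look like at the top of the path? According to the calculation, 42% into the stretch of the path in which the bonds change, the electronic energy at B3LYP-D3(BJ)/def2-SVP in the gas phase stands at 30.3 kcal/mol above the minimum at the reactant end of the path; N7-C9 is 2.01 Å long (bond order 0.50). The calculation gives the climb as a barrier of 30.3 kcal/mol in electronic energy above the minimum at the reactant end of the path at B3LYP-D3(BJ)/def2-SVP in the gas phase. On the same geometries the calculation also gives a barrier of 32.0 kcal/mol in electronic energy above the minimum at the reactant end of the path at ωB97M-V/def2-TZVP//B3LYP-D3(BJ)/def2-SVP in the gas phase. On the height, the blind forecast of 34.0 kcal/mol for the barrier in electronic energy above the minimum at the reactant end of the path at B3LYP-D3(BJ)/def2-SVP in the gas phase came out 3.7 kcal/mol too high.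

Where does this point stand among the bond changes? On the position, the blind forecast that the transition state would be late does not hold: judged by how far the bond changes have come, the transition state is central.

The thing to look at next is the ring at the product end, where the length of N7-C9 and the remaining energy tell how the closed molecule stands. The calculation finds that 99% into the stretch of the path in which the bonds change, the electronic energy at B3LYP-D3(BJ)/def2-SVP in the gas phase stands at 9.6 kcal/mol above the minimum at the reactant end of the path; N7-C9 is 1.54 Å long (bond order 0.95).

What remains is the way in which the four bond changes are spread along the path. On that question, the blind forecast that the path would run in one stage holds: along the path the bonds change in one stage.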